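Reading this as a bench chemist, I start with the groups that sit on the reacting atoms of this reaction: `O=[N+]([O-])c1ccc([C:4](=[O:7])/[CH:5]=[C:2](/C(F)(F)F)[O:1][SiH3:6])cc1>>O=[N+]([O-])c1ccc(/[C:4]([O:7][SiH3:6])=[CH:5]/[C:2](C(F)(F)F)=[O:1])cc1`.

As drawn, from left to right, this step is a 1,5-shift of a silyl group between the two oxygens of a silyl enol ether of a 1,3-dicarbonyl compound.

In the reactant, C4 is a ketone carbon: it holds O7 as its carbonyl oxygen, a benzene ring with a nitro group in the para position, and C5. C5 carries one hydrogen and is joined by a double bond to C2. C2 carries a trifluoromethyl group and O1, and O1 carries the silyl group, whose silicon is Si6 and whose other three substituents are hydrogens. O7 is bonded to C4 alone. The two oxygens are linked through the three carbons C2, C5 and C4.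

Si6 passes from O1 to O7: the O1-Si6 bond breaks and the O7-Si6 bond forms. In the same step, C4-C5 rises to a double bond and C2-O1 rises to a double bond, while O7-C4 drops to a single bond and C5-C2 drops to a single bond.

The product is an isomer of the reactant. C2 is its ketone carbon, holding O1 as the carbonyl oxygen along with the trifluoromethyl group. C4 is its enol ether carbon, holding the nitrophenyl ring and O7, which now carries Si6.

Every structure stays as optimised in the gas phase; a solvent model changes the energy alone; one level serves throughout, B3LYP-D3(BJ)/def2-SVP, and the energies are electronic; a barrier is counted from the reactant at its lowest located minimum.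

The barrier of this step is 5.6 kcal/mol in a conductor-like polarizable continuum model of acetonitrile, 5.3 kcal/mol in the SMD (solvation model based on density) continuum model of acetonitrile: the change of model shifts the barrier by -0.3 kcal/mol.

Looking at all 171 counted steps of this class, the barrier shifts by a median of -0.2 kcal/mol, in eight of ten steps by -0.3 kcal/mol to -0.2 kcal/mol; this step, itself counted, lies at the lower edge of that span.

Should a further step of the class come up, take 0.2 kcal/mol off the value in the conductor-like model of acetonitrile, and the result estimates that step's barrier in the SMD model of acetonitrile; the margin on that is 0.1 kcal/mol (so far does the span reach from its median); no error of a continuum model is in that margin, only the spread of the shift.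

For the step at hand, 5.6 kcal/mol less 0.2 kcal/mol gives 5.4 kcal/mol; computed in the SMD model of acetonitrile, the barrier is 5.3 kcal/mol, and that leaves 0.1 kcal/mol, inside the margin; had nothing been taken off, 0.3 kcal/mol would lie between the two.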